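`C[C@@H]1OC2(CCN(C)CC2)C[C:6]1=[O:1].[RuH:5]<-1<-2<-3<-4<-56(<-[NH2:4]CC[N]6S(=O)(=O)C)<-[cH]6[cH]1[cH]2[cH]5[cH]4[cH]63`

The organic partner has no bond to Ru5. It is a tetrahydrofuranone ring with the ketone at C6, a methyl group on the ring carbon beside C6, and a piperidine ring, methylated on its nitrogen, joined spiro at the carbon that holds the ring oxygen. Here is the step: `C[C@@H]1OC2(CCN(C)CC2)C[C:6]1=[O:1].[RuH:5]<-1<-2<-3<-4<-56(<-[NH2:4]CC[N]6S(=O)(=O)C)<-[cH]6[cH]1[cH]2[cH]5[cH]4[cH]63>>C[C@@H]1OC2(CCN(C)CC2)C[C@@H:6]1[OH:1].[Ru:5]<-1<-2<-3<-4<-56(<-[cH]7[cH]1[cH]5[cH]4[cH]3[cH]27)[N](S(=O)(=O)C)CC[NH:4]6`. The origin of the energies and structures is OrbMol v2, a neural network potential. Now the metal side, with a word on how to read it: arrows in the drawing mark atoms through which ligands lend electrons to the metal, and neighbouring carbons with arrows are held side-on as one unit. The ligands on Ru5 at the start include benzene and a mesylated ethylenediamine. Ru5 also carries H5 as its hydride, N4 is the amine nitrogen of that diamine and carries H4, and the sulfonylated nitrogen is bonded to Ru5 as well. What happens here is the reduction of a carbonyl group by a ruthenium hydride and the amine bound beside it. By the drawing, C6-H5 and O1-H4 form, and Ru5-H5 and N4-H4 break. The organic product is a secondary alcohol with a defined configuration at C6. At the start and at the end the two drawn molecules form a single complex. The drawing leaves some things open. Do H5 and H4 travel in one concerted passage, or does H5 go first? How far has each hydrogen got at the top of the path? Does anything sit between the two minima? And what does the climb cost? Bond lengths at the start and the end are left out, as too few were checked. C6-H5 is 1.23 Å at the saddle, and Ru5-H5 is 1.87 Å at the saddle point. O1-H4 is 1.33 Å in the transition structure, and N4-H4 is 1.18 Å in the transition state. The hydride still bridges metal and carbon at the saddle point, nearer to carbon, while the proton is on the move. The angle Ru5-H5-C6 measures 151° at the saddle, and the angle N4-H4-O1 measures 165° in the transition structure. At the transition state O1-C6 comes to 1.32 Å, and Ru5-N4 comes to 2.09 Å in the transition structure. The path runs through to the alcohol, and it is less sure that no ion pair, with the hydride alone moved, lies on the way behind a saddle point of its own. On to the energies. OrbMol v2 approximates ωB97M-V/def2-TZVPD; a small network trained at this level on similar steps corrected the electronic energies. The electronic energies contain no zero-point energy, and a hydrogen moves in this step. Barriers are counted from the first minimum, in gas-phase electronic energy. The path tops out at a saddle point 19.5 kcal/mol above the start. Just one starting arrangement and conformer of the partners was followed. The second minimum sits 6.8 kcal/mol above the first, with a return barrier of 12.7 kcal/mol.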